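On seeing `O=[N+]([O-])c1ccc([C:3]2=[CH:4][C@@H:9]3O[C@H:1]2[CH:5]=[CH:2]3)cc1>>O=[N+]([O-])c1ccc([C:3]#[CH:4])cc1.o1[cH:9][cH:2][cH:5][cH:1]1`, the forecaster thought first of what the bicyclic core would gain by coming apart. As drawn, from left to right, this step is a retro-Diels-Alder loss of an alkyne from a 7-oxanorbornadiene to a furan. What can be read off the drawing? C3 carries the nitrophenyl group and shares a double bond with C4. C1 and C9 are linked through the ring oxygen, and C2 and C5 share the second double bond of the bicycle. The bonds that must break are C1-C3 and C9-C4. C3 and C4 are left as the alkyne, and the oxygen with C1, C2, C5 and C9 is left as furan.

How high should the climb be? The forecaster reasoned that the opening skeleton and the new furan ring would pay for the step, against two sigma bonds exchanged for one pi bond of the alkyne. It reasoned that furan would offer only a weak reward and that the linear alkyne would be somewhat unstable. The forecaster concluded that the reverse reaction would be only mildly exothermic, and it inferred a figure for the barrier from that balance.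

Which bond should stretch further? The forecaster reasoned that the electron-poor aryl group would make C4 the electrophilic end of the alkyne. In the reverse sense the nucleophilic end of furan would then bond to C4 first. In the forward sense C1-C3 should therefore break further ahead, while C9-C4 should lag and stay shorter at the transition state. The forecaster argued that the aryl group would also support radical or charge character on C3. It reasoned that C1-C3 would be the longer of the two.

What should the transition state look like as a whole? The forecaster reasoned that both bonds would already be stretched and that the furan ring would be largely flattened. It concluded that the transition state would lie closer to the fragments than to the bicyclic reactant, and that it would be late.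

Now the calculation. Where do the two bonds start? The computed structure has a C9-C4 distance of 1.54 Å at the reactant end of the path and a C1-C3 distance of 1.56 Å. Where has the first of them got to at the top of the path? The optimised structure has a C9-C4 distance of 1.86 Å at the transition state; the forecast of 2.10 Å for C9-C4 came out 0.24 Å too long. And the second? Here the geometry gives a C1-C3 distance of 2.51 Å; the forecast of 2.25 Å for C1-C3 came out 0.26 Å too short.

A distance alone leaves open how much of each bond remains. By bond order is meant the Wiberg bond order in the IAO basis, by charge the IAO charge, at B3LYP-D3(BJ)/def2-SVP. The two breaking bonds carry a C9-C4 bond order of 0.57 at the transition state and a C1-C3 bond order of 0.23. Around the ring that is to become furan stand a C9-C2 bond order of 1.22, a C5-C1 bond order of 1.37 and a C2-C5 bond order of 1.52. Between the carbons of the coming alkyne stands a C3-C4 bond order of 2.30.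

How far has each breaking bond come? C9-C4 stands at 42% of its change in bond order, and C1-C3 stands at 75% of its change in bond order. On average the two breaking bonds stand at 59% of their change in bond order. The blind forecast that the transition state would be late does not hold: the transition state is central. Along the path the bonds change in one stage, and along the path C9-C4 lags behind C1-C3.

What remains to be known is the cost. Barriers are counted from the reactant at its lowest located minimum; unless something else is named they are given in enthalpy, in the gas phase, at ωB97M-V/def2-TZVP//B3LYP-D3(BJ)/def2-SVP. Between the two ends of the step the calculation has a reaction energy in enthalpy between the separate, relaxed molecules of the two sides at ωB97M-V/def2-TZVP//B3LYP-D3(BJ)/def2-SVP in the gas phase that comes to 12.4 kcal/mol. And the pass itself? The climb comes out as a barrier in enthalpy above the reactant at its lowest located minimum at ωB97M-V/def2-TZVP//B3LYP-D3(BJ)/def2-SVP in the gas phase that comes to 39.8 kcal/mol. The blind forecast of 32.0 kcal/mol for the barrier in enthalpy above the reactant at its lowest located minimum at ωB97M-V/def2-TZVP//B3LYP-D3(BJ)/def2-SVP in the gas phase came out 7.8 kcal/mol too low.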